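Read off the drawing `CC(=O)[N-:5][N+:3](C)=[CH2:7].C/[CH:9]=[CH:4]/C=O>>CC(=O)[N:5]1[N:3](C)[CH2:7][C@@H:4](C=O)[C@@H:9]1C`, an acetyl group sits on N5, a methyl group sits on N3, and C7 bears two hydrogens; a formyl group sits on C4, a methyl group sits on C9, and each of these two carbons bears one hydrogen. As drawn, from left to right, this step is a 1,3-dipolar cycloaddition of an azomethine imine to an alkene. The dipole is the three-atom chain of N5, N3 and C7, drawn with a formal negative charge on N5, a formal positive charge on N3 and a double bond between N3 and C7. The alkene is the trans double bond C4-C9, and its two carbons are the atoms that the ends of the dipole attack. Two bonds form: C7-C4 joins the methylene end of the dipole to the carbon bearing the formyl group, and N5-C9 joins the acetylated nitrogen to the carbon bearing the methyl group. C7-N3 drops to a single bond, and C4-C9 drops to a single bond. The saddle point here is the exo form, with formyl as the reference group, and s-trans at the carbonyl group on C4. The product has a new five-membered ring of N5, N3, C7, C4 and C9, both formal charges are gone, and C4 and C9 are drawn as stereocentres. One level throughout, B3LYP-D3(BJ)/def2-SVP, geometries and harmonic frequencies included; 298.15 K, ideal gases at 1 atm each; in this class two molecules meet at the saddle point; each barrier is taken from the separated molecules. To the electronic barrier are added the changes in zero-point energy and thermal enthalpy and the entropy term, which is minus the temperature times the change in entropy. In free energy the barrier of this step reads 19.5 kcal/mol, in electronic energy 4.4 kcal/mol: they differ by the correction, +15.1 kcal/mol. Two molecules become one unit at the saddle point, so free motion turns into vibration: the entropy term alone comes to +14.1 kcal/mol. 101 steps counted for the class: a median correction of +14.6 kcal/mol, four in five between +13.8 kcal/mol and +15.4 kcal/mol; this step's correction lies inside that range. Adding 14.6 kcal/mol to the electronic barrier of each of these steps gave the one in free energy to within 0.8 kcal/mol in at least four cases in five: the margin to keep. On this step the rule predicts 19.0 kcal/mol, the calculation finds 19.5 kcal/mol, 0.5 kcal/mol away, inside the margin.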